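I start with the drawing and nothing else. `C/[CH:3]=[CH:2]\[CH:9]=[CH2:7].CC(=O)OC[CH:6]=[O:5]>>CC(=O)OC[C@@H:6]1[CH2:7][CH:9]=[CH:2][C@H:3](C)[O:5]1` is one member of the series, and I read the others from it. The diene is `[CH2:7]=[CH:9]/[CH:2]=[CH:3]\C`. C3 carries a methyl group. C7 is a bare methylene end. C2 and C9 stand between them and carry hydrogen alone. The partner here is `CC(=O)OC[CH:6]=[O:5]`, with the carbon-oxygen double bond C6-O5. C6 carries a hydrogen and the acetoxymethyl group. O5 carries nothing else.

The diene stays the same through all five members. The partner varies, and the variation sits on C6.

Which bonds must change? C7-C6 forms. C3-O5 forms. The reacting atoms form a ring of six atoms. C6-O5 drops to a single bond. C7-C9 drops to a single bond, and C2-C3 does as well. C9-C2 rises to a double bond. I commit to that picture for every member.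

Now the groups on C6, sorted by the atom that touches C6. In all five that atom is a carbon. In the acetoxymethyl member it bears one oxygen, the ester oxygen. Two partners have two oxygens on it: the 1,3-dioxolan-2-yl partner `[O:5]=[CH:6]C1OCCO1`, with both oxygens tied into a five-membered ring, and the dimethoxymethyl partner `COC([CH:6]=[O:5])OC`, with two open methoxy groups. The oxazol-2-yl partner `[O:5]=[CH:6]c1ncco1` is different in kind. Its carbon on C6 belongs to a five-membered ring and sits between the ring oxygen and the ring nitrogen. The difluoromethyl partner `O=CC(F)F` has two fluorines on that carbon.

What would one guess from these drawings alone? The forecaster reasoned that the barrier would be set by how electron-poor the group makes C6. It reasoned that a better acceptor would lower the barrier. The forecaster expected that the difluoromethyl group would give the lowest barrier, with the strongest pull through the adjacent carbon and a small size. The forecaster expected that the oxazol-2-yl group would come next, with its ring withdrawing through the pi system. The forecaster judged that the 1,3-dioxolan-2-yl group would stand below the dimethoxymethyl group, since its oxygens would be tied back. The forecaster expected that the acetoxymethyl group would have the highest barrier, with one oxygen on the neighbouring carbon and the weakest pull.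

Now I need numbers. I fix the convention here: unless the sentence names something else, read every energy as electronic energy at ωB97M-V/def2-TZVP on geometries from B3LYP-D3(BJ)/def2-SVP in the gas phase and every barrier as measured from the separated molecules. The members are compared by their exo transition states, and the endo ones are left out.

Next, the calculated climb of each member. The blind forecast that the barriers would rise in the order the difluoromethyl member, the oxazol-2-yl member, the 1,3-dioxolan-2-yl member, the dimethoxymethyl member and the acetoxymethyl member does not hold: in rising order of the barrier in electronic energy above the separated molecules at ωB97M-V/def2-TZVP//B3LYP-D3(BJ)/def2-SVP in the gas phase: the difluoromethyl member, 22.1 kcal/mol, and the 1,3-dioxolan-2-yl member, 22.9 kcal/mol, about the same; the dimethoxymethyl member, 26.5 kcal/mol, and the oxazol-2-yl member, 26.6 kcal/mol, about the same; the acetoxymethyl member, 28.6 kcal/mol. The calculation spans a range of 6.5 kcal/mol between the lowest and the highest value of the barrier in electronic energy above the separated molecules at ωB97M-V/def2-TZVP//B3LYP-D3(BJ)/def2-SVP in the gas phase in the series.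

I want a second quantity to set beside that. I take the overall energy change of each reaction. In the calculation, in rising order of the reaction energy in electronic energy between the separate, relaxed molecules of the two sides at ωB97M-V/def2-TZVP//B3LYP-D3(BJ)/def2-SVP in the gas phase: the difluoromethyl member, -36.5 kcal/mol; the 1,3-dioxolan-2-yl member, -35.0 kcal/mol; the dimethoxymethyl member, -33.5 kcal/mol; the acetoxymethyl member, -31.0 kcal/mol, and the oxazol-2-yl member, -30.8 kcal/mol, about the same.

Does the reaction energy go along with the barrier here?

Among the five members, in every pair that differs in both, the lower barrier in electronic energy above the separated molecules at ωB97M-V/def2-TZVP//B3LYP-D3(BJ)/def2-SVP in the gas phase goes with the lower reaction energy between the separate, relaxed molecules of the two sides; in one further pair the barrier differs though the reaction energy does not.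

I move to the geometry at the saddle point. The optimised structures have C7-C6 measuring 2.10 Å at the transition state of the acetoxymethyl member and C7-C6 measuring 2.05 Å at the transition state of the 1,3-dioxolan-2-yl member. Next stand C7-C6 measuring 2.08 Å at the transition state of the dimethoxymethyl member, C7-C6 measuring 2.14 Å at the transition state of the oxazol-2-yl member and C7-C6 measuring 2.06 Å at the transition state of the difluoromethyl member.

And the C7-C6 distance at the transition state, does it go along with the barrier?

Among the five members, in four of the five pairs that differ in both, the lower barrier in electronic energy above the separated molecules at ωB97M-V/def2-TZVP//B3LYP-D3(BJ)/def2-SVP in the gas phase goes with the shorter C7-C6 distance at the transition state, in the other one with the longer; in three further pairs the barrier differs though that distance does not.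

I need two further tools now. Bond orders are Wiberg bond orders in the IAO basis and charges are IAO charges, at B3LYP-D3(BJ)/def2-SVP.

Where on the path do the saddle points stand? The transition state is early in all five members.

How far have the two new bonds come? On average the two forming bonds stand at 37% of their change in bond order at the transition state of the difluoromethyl member, and on average the two forming bonds stand at 40% of their change in bond order at the transition state of the oxazol-2-yl member.

How evenly do they come? The calculation finds a synchronicity of 0.85 at the transition state of the acetoxymethyl member and a synchronicity of 0.79 at the transition state of the 1,3-dioxolan-2-yl member. Beside these stand a synchronicity of 0.83 at the transition state of the dimethoxymethyl member, a synchronicity of 0.96 at the transition state of the oxazol-2-yl member and a synchronicity of 0.80 at the transition state of the difluoromethyl member.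

I look at two members bond by bond. C7-C6 is further along than C3-O5 at the transition state of the 1,3-dioxolan-2-yl member. C7-C6 and C3-O5 are about equally far along at the transition state of the oxazol-2-yl member.

One atom remains for me to check, the oxygen that takes up a new bond. In rising order of the charge on O5 at the transition state: the 1,3-dioxolan-2-yl member, -0.47 e, and the difluoromethyl member, -0.46 e, and the acetoxymethyl member, -0.45 e, and the dimethoxymethyl member, -0.45 e, about the same; the oxazol-2-yl member, -0.42 e.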